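What does the barrier of this ring closure come to in two kinds of calculation, and what do I allow for on a next step of its kind?

Let us read the groups off the drawing, `C[N+:2](=[CH2:9])[C-:6](C(F)(F)F)[C:1](CC#N)=[O:4]>>C[N:2]1[CH2:9][O:4][C:1](CC#N)=[C:6]1C(F)(F)F`, where a methyl group sits on N2, a trifluoromethyl group on C6 and a cyanomethyl group on C1. The step drawn here, read from left to right, is a ring closure of an acyl azomethine ylide to a 4-oxazoline. In the reactant, N2 carries the formal positive charge and a double bond to the methylene carbon C9. C6, bonded to N2, carries the formal negative charge and is joined to the carbonyl carbon C1, whose double bond goes to O4. The carbonyl oxygen O4 and the methylene carbon C9 are the two ends that meet: C9-O4 forms. N2-C9 drops to a single bond, C1-O4 drops to a single bond, and C6-C1 rises to a double bond. What is new in the product is a neutral five-membered ring of N2, C9, O4, C1 and C6, in which C9 now bears O4 and the new ring double bond joins C1 to C6.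

Both barriers are electronic energies in the gas phase, counted from the reactant at its lowest located minimum, on geometries from B3LYP-D3(BJ)/def2-SVP. From B3LYP-D3(BJ)/def2-SVP to B3LYP-D3(BJ)/def2-TZVP this step's barrier goes from 5.9 kcal/mol to 4.7 kcal/mol: by -1.2 kcal/mol. In its class 55 steps are computed alike, median move -0.4 kcal/mol; eight of ten moves range from -1.2 kcal/mol to +0.2 kcal/mol: this step lies at the lower edge of that span. Little comes from the class's median move, -0.4 kcal/mol, so look to the allowance; for a next step computed alike expect the barrier at B3LYP-D3(BJ)/def2-TZVP within 0.8 kcal/mol of its barrier at B3LYP-D3(BJ)/def2-SVP plus the class's median: of the steps counted, eight of ten or more bear that out. Left as they are, this step's two barriers are 1.2 kcal/mol apart; with the median added the sum reads 5.5 kcal/mol and misses by 0.8 kcal/mol: within the allowance. This step is one of the 55 steps counted.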